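In `COC(C[C@@:1]1([F:8])[N:9]=[N:2]1)OC>>COC(C[C:1][F:8])OC.[N:9]#[N:2]`, the bonds that have to be broken are C1-N9 and C1-N2, the two links from the carbon C1 to the nitrogen atoms N9 and N2. The step drawn here, read from left to right, is a loss of dinitrogen from a diazirine to a carbene. No bond on the product side joins two atoms that stand unbonded on the reactant side. The reactant, `COC(C[C:1]1([F:8])[N:9]=[N:2]1)OC`, is built on a three-membered ring of one carbon and two nitrogen atoms, and the two nitrogen atoms of that ring share a double bond as drawn. Beyond the ring, C1 carries the fluorine F8 and a methylene carbon. That methylene carbon leads on to a carbon bearing one hydrogen and two methoxy groups. The product side holds two molecules. One is dinitrogen, `[N:9]#[N:2]`, in which N9 and N2 are joined by a triple bond as drawn. The other is the carbene, `COC(C[C:1][F:8])OC`, in which C1 has two bonds, one to F8 and one to the methylene carbon, and no nitrogen neighbour. No atom on either side carries a formal charge in the drawing. Both levels are run on one set of geometries, from B3LYP-D3(BJ)/def2-SVP; reaction energies are differences between the separate, relaxed molecules of the two sides; all energies are electronic energies in the gas phase. From B3LYP-D3(BJ)/def2-SVP to ωB97M-V/def2-TZVP this step's reaction energy goes from 14.9 kcal/mol to 8.4 kcal/mol; the shift is -6.5 kcal/mol. Within the class, over 107 counted steps, the shift has a median of -6.2 kcal/mol, eight of ten from -6.8 kcal/mol to -5.3 kcal/mol; this step is among those counted and lies inside that span. On a further step of the class, take 6.2 kcal/mol off its reaction energy at B3LYP-D3(BJ)/def2-SVP to estimate the one at ωB97M-V/def2-TZVP, give or take 0.9 kcal/mol, that span's farthest reach from its median; the margin tells how well the one level can stand in for the other in this class, not how accurate either is. For this step the rule yields 14.9 kcal/mol less 6.2 kcal/mol, that is 8.7 kcal/mol; at ωB97M-V/def2-TZVP the calculation gives 8.4 kcal/mol, a gap of 0.3 kcal/mol, inside the margin.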